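`C[C:3](=[O:2])[CH2:7][B:4](Cl)Cl`

The bond to be made is B4-O2 and the bond to be broken is B4-C7, in the reaction `C[C:3](=[O:2])[CH2:7][B:4](Cl)Cl>>C[C:3]([O:2][B:4](Cl)Cl)=[CH2:7]`. As drawn, from left to right, this step is a 1,3-shift of boron from carbon to oxygen in an alpha-boryl ketone.

The reactant has the three-carbon skeleton of acetone, with boron on one of the two carbons flanking the carbonyl group. C3 is the carbonyl carbon. Its three neighbours are O2, joined by a double bond, a methyl group and C7. C7 is a methylene carbon, and it bears two hydrogens as well as C3 and B4. B4 has three neighbours: C7 and two chlorine atoms. O2 has C3 as its sole neighbour. No atom of the reactant carries a formal charge, and neither side of the reaction as drawn holds a ring.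

The reacting atoms form the chain O2, C3, C7, B4. Boron stands at one end of that chain and oxygen at the other, and these two end atoms are the pair that become bonded. The methyl group on C3, the two hydrogens on C7 and the two chlorine atoms on B4 appear on both sides of the reaction, each on the same atom.

In the product, a boron enolate, the new connections are the B4-O2 bond and a double bond in C7-C3, which rises to a double bond as C3-O2 drops to a single bond. O2 now bridges C3 and B4, C7 is a terminal methylene carbon, and B4 bears O2 and the two chlorine atoms.

On geometries from B3LYP-D3(BJ)/def2-SVP throughout: electronic energies in the gas phase, with barriers from the reactant at its lowest located minimum. Between B3LYP-D3(BJ)/def2-SVP and ωB97M-V/def2-TZVP this step's barrier moves by -2.4 kcal/mol: from 13.3 kcal/mol to 10.9 kcal/mol. Over 41 steps of the class, computed alike, that change has a median of -1.8 kcal/mol; its middle eight tenths run from -2.7 kcal/mol to -0.8 kcal/mol: this step lies inside that span. What to allow for on a next step of this class computed alike: 1.0 kcal/mol around the barrier at B3LYP-D3(BJ)/def2-SVP with the class's median added, as in eight of ten or more of these steps. For this step the sum is 11.5 kcal/mol and the barrier at ωB97M-V/def2-TZVP 10.9 kcal/mol: 0.6 kcal/mol apart, within the allowance; taken as it is, the barrier at B3LYP-D3(BJ)/def2-SVP misses that at ωB97M-V/def2-TZVP by 2.4 kcal/mol; this step is one of the 41 steps counted.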